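Student: When people quote the barrier of this step, which number do they mean, and how high is it?

Tutor: Several numbers can be correct for one saddle point. Let us go slowly and start from the drawing: `COC(=O)[C:9]#[N+:7][N-:5]C.CC(C)(C)[C:4]#[CH:1]>>COC(=O)[c:9]1[n:7][n:5](C)[cH:1][c:4]1C(C)(C)C`. C9 carries the ester group and a triple bond to N7. N5, next to N7, carries a methyl group. C4 carries the tert-butyl group and a triple bond to C1, and C1 carries a hydrogen. The two bonds that form are C9-C4 and N5-C1. The product then has a five-membered ring of C9, N7, N5, C1 and C4.

The step drawn here, read from left to right, is a 1,3-dipolar cycloaddition of a nitrile imine to an alkyne.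

Let us hear what a forecaster made of these structures with no numbers at hand. The forecaster judged the dipole reactive and the alkyne an acceptable partner. It expected the tert-butyl group beside the new C9-C4 bond to push the barrier up a little. The forecaster reasoned that sigma bonds would replace pi bonds. It expected the new pyrazole ring to add to that gain. It concluded that the reaction should release energy.

Now we can put numbers on the climb. For what comes next, here the level is ωB97M-V/def2-TZVP//B3LYP-D3(BJ)/def2-SVP in the gas phase, energies are told in electronic energy and a barrier is measured from the complex of the two partners, save where something else is named. The calculation gives a barrier that comes to 14.4 kcal/mol above the complex of the two partners, in electronic energy at ωB97M-V/def2-TZVP//B3LYP-D3(BJ)/def2-SVP in the gas phase. The blind forecast of 14.0 kcal/mol for the barrier in electronic energy above the complex of the two partners at ωB97M-V/def2-TZVP//B3LYP-D3(BJ)/def2-SVP in the gas phase came out 0.4 kcal/mol too low, which counts as a hit.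

Keep the saddle point and change the kind of energy, one term at a time. Adding the zero-point term gives a barrier that comes to 14.4 kcal/mol above the complex of the two partners, in electronic energy with zero-point energy at ωB97M-V/def2-TZVP//B3LYP-D3(BJ)/def2-SVP in the gas phase. The next kind brings a barrier that comes to 13.4 kcal/mol above the complex of the two partners, in enthalpy at ωB97M-V/def2-TZVP//B3LYP-D3(BJ)/def2-SVP in the gas phase. Then comes a barrier that comes to 17.4 kcal/mol above the complex of the two partners, in free energy (harmonic, 1 atm) at ωB97M-V/def2-TZVP//B3LYP-D3(BJ)/def2-SVP in the gas phase. Seen as a shift, the barrier, counted from the complex of the two partners, rises by 3.0 kcal/mol when free energy (harmonic, 1 atm) takes the place of electronic energy at B3LYP-D3(BJ)/def2-SVP in the gas phase. Treating the low modes differently yields a barrier that comes to 16.0 kcal/mol above the complex of the two partners, in free energy (low modes after Grimme, 1 atm) at ωB97M-V/def2-TZVP//B3LYP-D3(BJ)/def2-SVP in the gas phase. As a shift, the barrier, counted from the complex of the two partners, rises by 1.6 kcal/mol when free energy (low modes after Grimme, 1 atm) takes the place of electronic energy at B3LYP-D3(BJ)/def2-SVP in the gas phase.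

One choice remains for a free energy. The standard state of a free energy for dissolved species is the fixed reference concentration at which every species is counted. With that reference, the harmonic treatment shows a barrier that comes to 17.4 kcal/mol above the complex of the two partners, in free energy (harmonic, 1 M) at ωB97M-V/def2-TZVP//B3LYP-D3(BJ)/def2-SVP in the gas phase. The treatment of the low modes shows a barrier that comes to 16.0 kcal/mol above the complex of the two partners, in free energy (low modes after Grimme, 1 M) at ωB97M-V/def2-TZVP//B3LYP-D3(BJ)/def2-SVP in the gas phase.

Now for the level of theory, with the structures left as they are. One set of structures, the saddle point and the minima on both sides as optimised at B3LYP-D3(BJ)/def2-SVP, gives a barrier in electronic energy above the complex of the two partners in the gas phase of 12.8 kcal/mol at B3LYP-D3(BJ)/def2-SVP, 14.5 kcal/mol at M06-2X/6-311+G(d,p), 13.2 kcal/mol at M06-2X/6-31G(d), 16.0 kcal/mol at ωB97X-D/def2-TZVP and 14.4 kcal/mol at ωB97M-V/def2-TZVP. Take the shifts one at a time. To begin with, going from B3LYP-D3(BJ)/def2-SVP to M06-2X/6-31G(d)//B3LYP-D3(BJ)/def2-SVP, in electronic energy in the gas phase, moves the barrier, counted from the complex of the two partners, by 0.4 kcal/mol: the two values count as about the same. Next, going from B3LYP-D3(BJ)/def2-SVP to M06-2X/6-311+G(d,p)//B3LYP-D3(BJ)/def2-SVP, in electronic energy in the gas phase, raises the barrier, counted from the complex of the two partners, by 1.7 kcal/mol. And finally, going from B3LYP-D3(BJ)/def2-SVP to ωB97X-D/def2-TZVP//B3LYP-D3(BJ)/def2-SVP, in electronic energy in the gas phase, raises the barrier, counted from the complex of the two partners, by 3.2 kcal/mol.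

Where does the step lead? The path closes with a reaction energy of -105.6 kcal/mol between the minima at the two ends of the path, in electronic energy at B3LYP-D3(BJ)/def2-SVP in the gas phase. The calculation also finds a reaction energy of -109.1 kcal/mol between the minima at the two ends of the path, in electronic energy at ωB97M-V/def2-TZVP//B3LYP-D3(BJ)/def2-SVP in the gas phase. The blind forecast of -62.0 kcal/mol for the reaction energy in electronic energy between the minima at the two ends of the path at ωB97M-V/def2-TZVP//B3LYP-D3(BJ)/def2-SVP in the gas phase came out 47.1 kcal/mol too high.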